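In `C[C:3](C)=[S+:7][O-:5].CCC[C:2]#[C:1]C>>CCC[C:2]1=[C:1](C)[O:5][S:7][C:3]1(C)C`, two methyl groups sit on C3, a methyl group on C1 and a propyl group on C2. The step drawn here, read from left to right, is a 1,3-dipolar cycloaddition of a sulfine (a thiocarbonyl oxide) to an alkyne. In the sulfine, C3 is double-bonded to S7, which carries a formal positive charge and is joined to O5, the bearer of a formal negative charge. C1 and C2 are the two carbons of the triple bond of the alkyne, and neither bears a hydrogen. Two bonds form: C3-C2 joins the carbon end of the sulfine to the propyl-bearing alkyne carbon, and O5-C1 joins its oxygen end to the methyl-bearing alkyne carbon. C3-S7 drops to a single bond, and C2-C1 becomes a double bond. The formal charges on S7 and O5 are gone in the product. What is new in `CCC[C:2]1=[C:1](C)[O:5][S:7][C:3]1(C)C` is a five-membered ring of O5, S7, C3, C2 and C1, in which C3 is a saturated carbon bearing its two methyl groups and C1 bears O5 and its methyl group. Barriers from the complex of the two partners, in electronic energy, in the gas phase, on geometries optimised at B3LYP-D3(BJ)/def2-SVP. 27.6 kcal/mol at B3LYP/def2-SVP, 24.4 kcal/mol at B3LYP-D3(BJ)/def2-SVP: this step's barrier moves by -3.2 kcal/mol between the two. Its class, 50 steps computed alike, has a median of -2.9 kcal/mol for that change, with eight of ten from -4.0 kcal/mol to -1.4 kcal/mol: this step lies inside that span. For a next step of this class computed alike: add the class's median to the barrier at B3LYP/def2-SVP and allow for 1.5 kcal/mol: in eight of ten or more of these steps the sum lay that near the barrier at B3LYP-D3(BJ)/def2-SVP. This step's own two misses: 3.2 kcal/mol with nothing added, 0.3 kcal/mol with the median added (24.7 kcal/mol against 24.4 kcal/mol); the second is within the allowance. The 50 steps counted include this step.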